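A: In `C[C:8]1=[C:5](F)[CH2:3][C:1](=[O:6])[CH2:2]1>>C[C:8]([C:5](F)=[CH2:3])=[CH2:2].[C-:1]#[O+:6]` the bonds to break are C3-C1 and C2-C1, and no new bond forms anywhere.

B: Two bonds lost and none gained. Where does the bonding go?

A: Into the bonds that stay. Start with the ring of `C[C:8]1=[C:5](F)[CH2:3][C:1](=[O:6])[CH2:2]1`, which has five atoms. C1 is the carbonyl carbon and bears O6, and its two ring neighbours are the methylene carbons C2 and C3. C3 is bonded to C5, which carries the fluorine. C2 is bonded to C8, which carries the methyl group. C5 and C8 share the one carbon-carbon double bond of the ring.

B: So C1 is the common atom of both breaking bonds. What leaves?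

A: C1 leaves with O6 as `[C-:1]#[O+:6]`, and C1-O6 rises to a triple bond.

B: And the four ring carbons left over?

A: They make the open chain C2, C8, C5, C3, which is the diene `[CH2:2]=[C:8](C)[C:5](=[CH2:3])F`. C3-C5 rises to a double bond. C8-C2 rises to a double bond. C5-C8 drops to a single bond.

B: One carbon-carbon double bond in the ring, two in the chain, and one molecule has become two. What of the substituents?

A: The fluorine stays on C5 and the methyl group stays on C8. C2 and C3 keep their two hydrogens each and end as the methylene ends of the diene.

B: Are the two breaking bonds alike?

A: The drawing says otherwise. C3 is bonded to the carbon with the fluorine and C2 to the carbon with the methyl group, so C3-C1 and C2-C1 are different bonds.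

B: How high is the barrier to this step?

A: Each number in a solvent rests on single points at the gas-phase geometries, in electronic energy at B3LYP-D3(BJ)/def2-SVP, and is set against the gas phase; the barrier is counted from the minimum at the reactant end of the path; up to 0.5 kcal/mol counts as about the same. The calculation gives a barrier of 54.4 kcal/mol in the gas phase for this loss of C1 and O6 from the ring.

B: Acetonitrile raises the barrier by 1.9 kcal/mol in the conductor-like model and raises it by 3.8 kcal/mol in SMD.

A: Toluene raises the barrier by 1.1 kcal/mol in the conductor-like model and raises it by 3.0 kcal/mol in SMD.

B: Of the two solvents in the conductor-like model, acetonitrile gives the higher barrier, by 0.8 kcal/mol.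

A: By charge is meant the IAO charge.

B: The labelled atoms are the ring carbons C1, C2, C3, C5 and C8 and the oxygen O6, and the bonds that change at them are C3-C1, C2-C1, C3-C5, C8-C2, C5-C8 and C1-O6.

A: The labelled atoms bear 0.36 e less charge, whatever its sign, at the transition state than at the reactant end of the path. Of every 100 steps computed alike whose labelled atoms bear over 0.10 e less charge, signs aside, at the transition state, acetonitrile in the conductor-like model lowers the barrier in 31, leaves it about the same in 37 and raises it in 32: this step is one of the 32 with the higher barrier; in SMD acetonitrile raises this step's barrier.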